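Notes to self on this step. The forecaster could see the structures, the bonds that change, the level, the medium and what was asked; it saw no number from the calculation.

The step as drawn: `[CH3:7][C:4](C)(C)[O:8][C:3](Nc1nc2[nH]nnc2c(c1)OCc1cc(no1)-c1ccccc1)=[O:1]>>[CH2:7]=[C:4](C)C.n1c2c(nn[nH]2)c(cc1N[C:3]([OH:1])=[O:8])OCc1cc(-c2ccccc2)no1`

Read left to right, the step is a loss of isobutene from a tert-butyl carbamate.

Reading the left side, C4 carries three methyl carbons, one of them C7, and it is bonded to O8. O8 is bonded to C3, and C3 carries the double bond to O1 and a nitrogen attached to the fused ring. H7 is one of the hydrogens on C7. Two bonds break as drawn, C4-O8 and C7-H7, and O1-H7 forms. On the right, C4 and C7 are joined by a double bond in `[CH2:7]=[C:4](C)C`. In `O(c1c2nn[nH]c2nc(N[C:3](=[O:8])[OH:1])c1)Cc1onc(-c2ccccc2)c1`, C3 is doubly bonded to O8 and singly bonded to O1, and O1 carries the former H7.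

The forecaster reasoned that breaking C4-O8 should run ahead of the proton transfer. It reasoned that the tertiary centre C4 would carry positive charge very well. The forecaster pictured the transition state as a tight ion pair of a tert-butyl cation and a carbamate anion. On that picture C4-O8 should be very stretched, and C7-H7 should be only moderately elongated. The forecaster expected H7 to sit closer to C7 than to O1.

For the barrier, the forecaster argued that the nitrogen lone pair should help O1 take the proton and that the fused ring should both draw that lone pair away and stabilise the developing negative charge. It judged that these effects should roughly offset one another. The forecaster reasoned that nothing in the gas phase would stabilise the charge separation. It also assumed that an electronic barrier should sit above the thermal value. The forecaster concluded with a single figure for the barrier.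

Now the calculation.

Behind structures and energies stands a neural network potential named OrbMol v2. The potential imitates ωB97M-V with def2-TZVPD. The electronic energies were corrected by a small network trained on related steps at the potential's target DFT level.

Barriers start from the path's first minimum, as gas-phase electronic energy.

For the bond that breaks at O8, the optimised structures have C4-O8 of length 1.47 Å at the start of the path and a C4-O8 distance of 2.30 Å at the saddle.

The guess of 2.35 Å for C4-O8 lay 0.05 Å too long.

The other breaking bond, at H7, shows C7-H7 of length 1.09 Å at the reactant end of the path and a C7-H7 distance of 1.22 Å at the transition state.

The forecast of 1.28 Å for C7-H7 ended up 0.06 Å too long.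

For the forming bond at H7, the computed structures give O1-H7 at 1.47 Å at the transition state and an O1-H7 distance of 0.98 Å in the path's last minimum.

Now the bonding itself. The Wiberg bond orders were taken from GFN2-xTB. The three bonds drawn as changing come out with a C4-O8 bond order of 0.15 in the transition state, a C7-H7 bond order of 0.57 and an O1-H7 bond order of 0.23. Beside them stand a C3-O1 bond order of 1.38, an O8-C3 bond order of 1.47 and a C4-C7 bond order of 1.36.

Energy last. The step carries an energy of reaction of 10.4 kcal/mol from the first minimum to the last, where the products stay together as one complex. For the height of the saddle point, the computation finds a 39.6 kcal/mol barrier. A single initial conformer stands behind the barrier.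

The blind guess of 40.0 kcal/mol for the barrier proved 0.4 kcal/mol too high. The electronic energies hold no zero-point energy, and a hydrogen moves in this step.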